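In `N#CC[C:5](CC#N)=[C:8]=O.C[C:2]#[CH:4]>>C[C:2]1=[CH:4][C:8](=O)[C:5]1(CC#N)CC#N` the bonds to be made are C5-C2 and C8-C4, and no bond has to be broken outright. As drawn, from left to right, this step is a [2+2] cycloaddition of a ketene with an alkyne to a cyclobutenone. The ketene, `N#CC[C:5](=[C:8]=O)CC#N`, is a neutral molecule in which C5 is double-bonded to C8 and C8 is double-bonded to oxygen, so C8 has two neighbours and bears no hydrogen. C5 bears no hydrogen either: its two further substituents are identical cyanomethyl groups, each a methylene carbon carrying a cyano group. Each cyano carbon stands two bonds from C5. The alkyne, `[CH:4]#[C:2]C`, is propyne, with C2 and C4 joined by a triple bond. C2 bears a methyl group and C4 bears a hydrogen atom, so the two ends of the triple bond differ. The two ends of the ketene differ as well, so two pairings of these four carbons can be drawn. The pairing in this step joins C5 to the methyl-bearing C2 and C8 to the hydrogen-bearing C4. C5-C8 drops to a single bond in the same step, and C4-C2, a triple bond in the alkyne, stands as a double bond in the product. The product holds every atom of both molecules, and all three structures carry no formal charge. The product, `C[C:2]1=[CH:4][C:8](=O)[C:5]1(CC#N)CC#N`, has a four-membered ring of C2, C4, C8 and C5: C8 is now a ring carbonyl carbon, C4 bears its hydrogen and C2 its methyl group at the ring double bond, and C5 is a saturated carbon with two ring bonds and both cyanomethyl groups. Barriers from the separated molecules, in electronic energy, in the gas phase, on geometries optimised at B3LYP-D3(BJ)/def2-SVP. From B3LYP/def2-SVP to B3LYP-D3(BJ)/def2-SVP this step's barrier goes from 23.6 kcal/mol to 16.7 kcal/mol: by -6.9 kcal/mol. Its class, 51 steps computed alike, has a median of -6.5 kcal/mol for that change, with eight of ten from -8.1 kcal/mol to -4.7 kcal/mol: this step lies inside that span. The barrier at B3LYP/def2-SVP with the class's median added came within 1.8 kcal/mol of the barrier at B3LYP-D3(BJ)/def2-SVP in eight of ten or more of these steps: allow for as much on a next step of the class. For this step too the sum came within the allowance: 17.1 kcal/mol, 0.4 kcal/mol from its barrier at B3LYP-D3(BJ)/def2-SVP; without the median added the miss is 6.9 kcal/mol; this step is itself among the 51 steps counted.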